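Start with the drawn reaction of the benzyl member: `N#CC[N:5]=[N+:4]=[N-:7].C[C:6]#[C:8]Cc1ccccc1>>C[c:6]1[n:7][n:4][n:5](CC#N)[c:8]1Cc1ccccc1`. The azide `N#CC[N:5]=[N+:4]=[N-:7]` carries a cyanomethyl group on N5, and N5 and N7 are its two ends. The alkyne `C[C:6]#[C:8]Cc1ccccc1` has a methyl group on C6 and a benzyl group on C8. Two bonds form, N5-C8 and N7-C6. The product `Cc1nnn(CC#N)c1Cc1ccccc1` holds a five-membered ring with three nitrogens in it. In the partner reaction a 3,5-difluorophenyl group replaces the benzyl group: `N#CC[N:5]=[N+:4]=[N-:7].C[C:6]#[C:8]c1cc(F)cc(F)c1>>C[c:6]1[n:7][n:4][n:5](CC#N)[c:8]1-c1cc(F)cc(F)c1`. The change sits directly on C8, an atom that gains a bond. In the benzyl member a methylene stands between C8 and the phenyl ring; in the 3,5-difluorophenyl member the ring is bonded to C8 itself.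

The forecaster reasoned that the phenyl ring behind its methylene could not conjugate with the triple bond. It reasoned that a ring bonded directly to the alkyne would conjugate with it. The forecaster expected the two fluorines to pull the empty orbital of the alkyne down, improving its overlap with the filled orbital of the azide. The ring should also spread whatever partial charge would develop at C8. The forecaster judged that bending at C8 and twisting the ring would cost less than this gain. It concluded that the 3,5-difluorophenyl member would have the lower barrier, and it guessed a size for the gap.

The setting, unless another is named: electronic energy, ωB97M-V/def2-TZVP//B3LYP-D3(BJ)/def2-SVP, the gas phase, with a barrier measured from the complex of the two partners. The blind forecast that the 3,5-difluorophenyl member would have the lower barrier holds: the barrier in electronic energy above the complex of the two partners at ωB97M-V/def2-TZVP//B3LYP-D3(BJ)/def2-SVP in the gas phase for the 3,5-difluorophenyl member, 24.8 kcal/mol, is lower than that for the benzyl member, 26.0 kcal/mol. Set side by side, the barrier in electronic energy above the complex of the two partners at ωB97M-V/def2-TZVP//B3LYP-D3(BJ)/def2-SVP in the gas phase of the 3,5-difluorophenyl member lies 1.2 kcal/mol below that of the benzyl member. On the size of that gap, the blind forecast of 2.0 kcal/mol for the gap by which the 3,5-difluorophenyl member would lie below the other, both barriers taken in electronic energy above the complex of the two partners at ωB97M-V/def2-TZVP//B3LYP-D3(BJ)/def2-SVP in the gas phase, came out 0.8 kcal/mol too large, which counts as a hit.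

Now the transition states, starting at the carbon that carries the change. The bond there is N5-C8: N5-C8 at the transition state of the benzyl member, 2.28 Å, is longer than that bond at the transition state of the 3,5-difluorophenyl member, 2.24 Å. At the methyl end of the alkyne, N7-C6 at the transition state of the 3,5-difluorophenyl member, 2.13 Å, is longer than that bond at the transition state of the benzyl member, 2.09 Å. Within the benzyl member, N7-C6 at the transition state of the benzyl member, 2.09 Å, is shorter than N5-C8, 2.28 Å. Within the 3,5-difluorophenyl member, N5-C8 at the transition state of the 3,5-difluorophenyl member, 2.24 Å, is longer than N7-C6, 2.13 Å.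

The bond orders are of Wiberg's kind, in the IAO basis, at B3LYP-D3(BJ)/def2-SVP. On that scale, the two members are about the same in the share of its change in bond order that N5-C8 has made and the share of its change in bond order that N7-C6 has made, all at the transition state. In the 3,5-difluorophenyl member, at the transition state of the 3,5-difluorophenyl member, N7-C6 and N5-C8 are about equally far along. Along the path, the transition state is early in both members. As for where the step ends, the reaction energy in electronic energy between the minima at the two ends of the path at ωB97M-V/def2-TZVP//B3LYP-D3(BJ)/def2-SVP in the gas phase for the benzyl member, -65.0 kcal/mol, and that for the 3,5-difluorophenyl member, -65.5 kcal/mol, are about the same.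

One last pair of barriers remains. The benzyl member has a barrier of 21.5 kcal/mol in electronic energy above the complex of the two partners at B3LYP-D3(BJ)/def2-SVP in the gas phase for the benzyl member. The 3,5-difluorophenyl member has a barrier of 21.3 kcal/mol in electronic energy above the complex of the two partners at B3LYP-D3(BJ)/def2-SVP in the gas phase for the 3,5-difluorophenyl member.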